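`COC(=O)[C:3](C(C)=O)=[N+:9]=[N-:5].C/[CH:1]=[CH:6]\C=O`

I read the groups before anything else. C3 is the diazo carbon, and it carries a methyl ester group and an acetyl group. N9 is bonded to C3, and N5 is the terminal nitrogen. In the alkene, C1 carries a methyl group and C6 carries a formyl group. I write the step down: `COC(=O)[C:3](C(C)=O)=[N+:9]=[N-:5].C/[CH:1]=[CH:6]\C=O>>COC(=O)[C@:3]1(C(C)=O)[N:9]=[N:5][C@H:6](C=O)[C@@H:1]1C`.

As drawn, from left to right, this step is a 1,3-dipolar cycloaddition of a diazo compound to an alkene.

Now I count the changes. Two bonds form: C3-C1 and N5-C6. C3-N9 drops to a single bond. C1-C6 drops to a single bond. The product holds a five-membered ring made of C3, N9, N5, C6 and C1. C3 is now a ring carbon, and it keeps its ester and acetyl groups. The methyl group stays on C1 and the formyl group stays on C6. At the transition state the reacting atoms form a ring of five atoms.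

That gives me the questions. How high is this saddle point? How does its height read in each kind of energy? Where does the path end? I take them in that order and settle each one before the next.

I need a convention before I quote an energy: energies are given in electronic energy at ωB97M-V/def2-TZVP//B3LYP-D3(BJ)/def2-SVP in the gas phase and a barrier is counted from the separated molecules, unless something else is named. For the bare electronic energy, the calculation has a 20.0 kcal/mol barrier at ωB97M-V/def2-TZVP//B3LYP-D3(BJ)/def2-SVP in the gas phase, in electronic energy, above the separated molecules. That is my reference number. Every number after it belongs to the same saddle point, and I change only the quantity that I quote.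

I add the zero-point energy now. This kind of energy gives a 21.4 kcal/mol barrier at ωB97M-V/def2-TZVP//B3LYP-D3(BJ)/def2-SVP in the gas phase, in electronic energy with zero-point energy, above the separated molecules. Enthalpy is my next stop, and there I write down a 20.7 kcal/mol barrier at ωB97M-V/def2-TZVP//B3LYP-D3(BJ)/def2-SVP in the gas phase, in enthalpy, above the separated molecules. Then I go to free energy with every vibration harmonic. I note a 34.9 kcal/mol barrier at ωB97M-V/def2-TZVP//B3LYP-D3(BJ)/def2-SVP in the gas phase, in free energy (harmonic, 1 atm), above the separated molecules.

The low modes are next. The treatment after Grimme gives each vibration an entropy between that of a harmonic oscillator and that of a free rotor, nearer the rotor the softer the vibration, and it leaves zero-point energy and enthalpy harmonic. With that treatment I have a 35.7 kcal/mol barrier at ωB97M-V/def2-TZVP//B3LYP-D3(BJ)/def2-SVP in the gas phase, in free energy (low modes after Grimme, 1 atm), above the separated molecules.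

One setting remains, the standard state. I change it for the harmonic treatment and get a 33.0 kcal/mol barrier at ωB97M-V/def2-TZVP//B3LYP-D3(BJ)/def2-SVP in the gas phase, in free energy (harmonic, 1 M), above the separated molecules. I change it for the treatment after Grimme and get a 33.8 kcal/mol barrier at ωB97M-V/def2-TZVP//B3LYP-D3(BJ)/def2-SVP in the gas phase, in free energy (low modes after Grimme, 1 M), above the separated molecules.

That finishes the barrier, and I turn to the end of the path.

The step has a reaction energy of -4.4 kcal/mol at B3LYP-D3(BJ)/def2-SVP in the gas phase, in electronic energy, between the minima at the two ends of the path.

It has a reaction energy of -14.1 kcal/mol at ωB97M-V/def2-TZVP//B3LYP-D3(BJ)/def2-SVP in the gas phase, in electronic energy, between the minima at the two ends of the path.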